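From `CCC[N:4](C)[C@H]1CCC2=C(CCCC2=O)C1.C=C[CH2:2][Br:6]>>C=C[CH2:2][N@+:4](C)(CCC)[C@H]1CCC2=C(CCCC2=O)C1.[Br-:6]` the forecaster reasoned that the neutral amine would attack C2 from the back side and would displace bromide. As drawn, the step is a substitution of halide by a tertiary amine. In the substrate, N4 carries a methyl group, a propyl chain and a carbon of a six-membered ring. In the allyl bromide, Br6 sits on the methylene carbon C2. N4-C2 forms and C2-Br6 breaks. OrbMol v2, a neural network potential, gave the structures and energies.

The forecaster reasoned that only the attraction within the developing ion pair would stabilise the separating charges. It concluded that this lack of help should raise the barrier, even with bromide as a good leaving group. The vinyl group should help, since its pi system should overlap with the p-like orbital at C2. That overlap should lower the barrier relative to a simple primary bromide. The three groups on N4 should oppose the incoming allyl unit. The forecaster judged that the remote ketone and ring alkene would matter little. The forecaster reasoned that soft modes stiffening at the transition state would add a little in free energy.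

The forecaster expected a late transition state because the ions would form with little stabilisation. C2-Br6 should be well stretched from its normal length. The forming N4-C2 bond should be fairly advanced, but the groups on N4 should keep it clearly longer than the final bond.

For what follows, barriers start at the complex of the two partners and are given as gas-phase free energy (Grimme, 1 atm), save where noted. The calculation arrives at a barrier that comes to 28.8 kcal/mol. Only one starting conformer was followed. The blind forecast of 19.0 kcal/mol for the barrier turned out 9.8 kcal/mol too low.

GFN2-xTB supplied the Wiberg bond orders and the charges. Between the two partners, the substrate has given up charge at the transition state, and the allyl bromide has taken up charge at the transition state.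

For the bond that breaks, the calculation has a C2-Br6 distance of 1.96 Å at the reactant end of the path. Against this stands a C2-Br6 distance of 2.58 Å at the transition state. The forecast of 2.50 Å for C2-Br6 turned out 0.08 Å too short, which counts as a hit. The same structure carries a C2-Br6 bond order of 0.43 and an N4-C2 bond order of 0.37.

The new bond comes to an N4-C2 distance of 1.53 Å at the product end of the path. Its saddle-point counterpart is an N4-C2 distance of 1.98 Å at the transition state. For this bond, the forecast of 2.08 Å for N4-C2 turned out 0.10 Å too long, which counts as a hit. The potential stands in for ωB97M-V/def2-TZVPD.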